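Start with what you can read off the drawing, the groups on and next to the reacting atoms: `N[O:4][C:9](N)=O.C/[CH:3]=[N:8]\O>>C[CH:3]([N:8](O)[C:9](N)=O)[O:4]N`. This step is classed by the bonds that change in it: a carbon-nitrogen bond forms, a carbon-oxygen bond forms, a carbon-oxygen bond breaks and a carbon-nitrogen double bond becomes a single bond; the other members are steps that start from two molecules, taken from a public data set and computed anew, that share this pattern. The class takes in which changing bonds share an atom and leaves out all else in a structure; in size the members go up to 10 non-hydrogen atoms.

What are the two molecules? In the first, C9 carries a doubly bonded oxygen and an amino group, and its remaining bond runs to O4, which carries a second amino group. The second is an oxime: C3 carries a methyl group and one hydrogen and stands doubly bonded to N8, and N8 carries a hydroxyl group. Which bonds change? Between the two molecules, N8-C9 forms and C3-O4 forms. Inside the first molecule, C9-O4 breaks; inside the second, C3-N8 drops to a single bond. Where do these four bonds meet? At the saddle point C3, N8, C9 and O4 form a ring of four atoms. And what is new in the product? The two molecules have become one open chain: C3 now bears O4 with its amino group, and N8 now bears the carbonyl group at C9 as well as its hydroxyl group.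

Both barriers are electronic energies in the gas phase, counted from the separated molecules, on geometries from B3LYP-D3(BJ)/def2-SVP. This step's barrier is 40.9 kcal/mol at B3LYP-D3(BJ)/def2-SVP and 49.0 kcal/mol at ωB97M-V/def2-TZVP: it moves by +8.1 kcal/mol. The class's own record, 70 steps computed alike: a median move of +4.3 kcal/mol, eight of ten from +2.3 kcal/mol to +7.9 kcal/mol: this step lies over the upper end of that span. For a next step of this class computed alike, add the class's median to its barrier at B3LYP-D3(BJ)/def2-SVP and allow 3.6 kcal/mol either way for the barrier at ωB97M-V/def2-TZVP: in the class itself that held for eight of ten or more of the steps. This step's own barriers, 40.9 kcal/mol at B3LYP-D3(BJ)/def2-SVP and 49.0 kcal/mol at ωB97M-V/def2-TZVP, differ by 8.1 kcal/mol; adding the median gives 45.2 kcal/mol and leaves 3.8 kcal/mol: outside the allowance. The 70 steps counted include this step.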